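The structures of `FC(F)(F)c1cccc([N:9]=[N+:4]=[N-:7])c1.C1[CH:8]=[CH:6]1>>FC(F)(F)c1cccc([N:9]2[N:4]=[N:7][C@@H:6]3C[C@H:8]23)c1` put an aryl ring on N9, the nitrogen at one end of the chain N9-N4-N7, and that ring carries a trifluoromethyl group meta to N9. N4 in the middle of the chain bears the formal positive charge and N7 at the other end the formal negative one. The partner offers the alkene carbons C6 and C8, each with one hydrogen, and both are bonded to the same methylene carbon, which closes a three-membered ring. That methylene carbon takes no part in the drawn bond changes. As drawn, from left to right, this step is a 1,3-dipolar cycloaddition of an azide to an alkene.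

Comparing the two sides, N9-C8 and N7-C6 are new bonds. N9-N4 drops to a single bond, and so does C8-C6. The three-membered ring stays in the product, fused to a new five-membered ring. At the saddle point the reacting atoms form a ring of five atoms.

That saddle point and the minima on both sides were optimised at B3LYP-D3(BJ)/def2-SVP, and M06-2X/6-31G(d) and ωB97X-D/6-311+G(d,p) enter as single points on those geometries. The discussion concerns this one saddle point and ranks none of the levels. How high is the barrier at each level, and how far does the number differ from one level to the next? What becomes of the energy of the whole step?

Unless something else is named, an energy here is an electronic energy at B3LYP-D3(BJ)/def2-SVP in the gas phase and a barrier is counted from the separated molecules. What does each single point do to the barrier? Set against B3LYP-D3(BJ)/def2-SVP, M06-2X/6-31G(d)//B3LYP-D3(BJ)/def2-SVP raises the barrier, counted from the separated molecules, by 4.1 kcal/mol; both barriers are in electronic energy in the gas phase. Turning to the other single point, set against B3LYP-D3(BJ)/def2-SVP, ωB97X-D/6-311+G(d,p)//B3LYP-D3(BJ)/def2-SVP raises the barrier, counted from the separated molecules, by 5.0 kcal/mol; both barriers are in electronic energy in the gas phase. As for the barriers themselves, level after level on the same structures (the saddle point and the minima on both sides, from B3LYP-D3(BJ)/def2-SVP), the barrier in electronic energy above the separated molecules in the gas phase reads 8.7 kcal/mol at B3LYP-D3(BJ)/def2-SVP, 12.8 kcal/mol at M06-2X/6-31G(d) and 13.7 kcal/mol at ωB97X-D/6-311+G(d,p).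

The minima on both sides also fix the energy of the whole step. Here the calculation arrives at a reaction energy that comes to -54.9 kcal/mol between the separate, relaxed molecules of the two sides, in electronic energy at B3LYP-D3(BJ)/def2-SVP in the gas phase. Next comes a reaction energy that comes to -60.4 kcal/mol between the separate, relaxed molecules of the two sides, in electronic energy at M06-2X/6-31G(d)//B3LYP-D3(BJ)/def2-SVP in the gas phase. The third entry is a reaction energy that comes to -58.0 kcal/mol between the separate, relaxed molecules of the two sides, in electronic energy at ωB97X-D/6-311+G(d,p)//B3LYP-D3(BJ)/def2-SVP in the gas phase.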